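`C[CH2:4][C:1](=O)C[NH:5][CH:7]=O`

Let us put the bonds on the board. C4-C7 forms and N5-C1 forms; C4-C1 breaks and N5-C7 breaks. The reactant is `C[CH2:4][C:1](=O)C[NH:5][CH:7]=O`, one chain, and the two products are `O=[C:1]1C[NH:5]1` and `C[CH2:4][CH:7]=O`.

What sits on these four atoms? C1 is the ketone carbon: it carries its oxygen, the ethyl group through C4, and a methylene group that is bonded to N5. C7 is the formyl carbon on N5, with its own oxygen and one hydrogen. C4 is the methylene carbon of the ethyl group. So the ethyl group and the formyl carbon are joined in one product, the aldehyde, and N5 is joined to C1 in the other. C1, the methylene carbon and N5 then make a ring of three atoms that keeps the carbonyl oxygen on C1. The reacting atoms C1, C4, C7 and N5 themselves form a ring of four atoms at the saddle point.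

That leaves us with questions. How long are the four bonds at the saddle point? Which of them has changed by the greater share? And how high does a four-atom exchange of this kind stand in energy?

We take the geometry as our opening picture: the calculation gives 2.02 Å for C4-C7 and 1.54 Å for N5-C1 and 2.26 Å for C4-C1 and 1.54 Å for N5-C7 at the transition state.

For the shares we need a yardstick: charges are IAO charges and bond orders are Wiberg bond orders in the IAO basis, at B3LYP-D3(BJ)/def2-SVP on the data set's geometries. On the two bonds at carbon C4, the calculation says that C4-C1 has made 74% of its change in bond order at the transition state, and C4-C7 has made 49% of its change in bond order. On the two bonds at nitrogen, N5-C1 has made 59% of its change in bond order, and N5-C7 has made 37% of its change in bond order. Both bonds at N5 can be set side by side: at the transition state, N5-C1 is further along than N5-C7. The two breaking bonds can be compared as well: at the transition state, C4-C1 is further along than N5-C7. What does C4 look like while it sits between its two carbon partners? The calculation puts -0.38 e on C4 at the transition state, next to 0.42 e on C1. How evenly do the four changes share the work? The calculation gives a synchronicity of 0.85 at the transition state. Where does the saddle point stand between the two sides? In the calculation the four forming and breaking bonds have made 55% of their change in bond order on average at the transition state, and this is a central transition state.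

Now the energies, and a word on conventions: the level is B3LYP-D3/TZVP in the gas phase and the energies are given in electronic energy, unless something else is named; a barrier is counted from the reactant as the data set optimised it on its own. The energies are the RGD1 data set's own, at B3LYP-D3/TZVP; the set assigned the saddle point to this reaction with a trained classifier and reports no path followed from it at a DFT level; bond orders and charges are ours, at B3LYP-D3(BJ)/def2-SVP on the data set's geometries. How high is the climb? The calculation gives a barrier of 113.1 kcal/mol in electronic energy at B3LYP-D3/TZVP in the gas phase (above the reactant as the data set optimised it on its own). How do the two sides compare? It gives a reaction energy of 56.8 kcal/mol in electronic energy at B3LYP-D3/TZVP in the gas phase (between the molecules of the two sides, each as the data set optimised it on its own). For the way back, the calculation gives a reverse barrier of 56.3 kcal/mol in electronic energy at B3LYP-D3/TZVP in the gas phase (above the separate products, each as the data set optimised it on its own).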